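For `C[C:1]1=[C:2](Oc2ccccc2)[C:7](=O)[C:9](=[O:4])[N:6]1C>>C/[C:1]([C:2](Oc1ccccc1)=[C:7]=O)=[N:6]\C.[C-:9]#[O+:4]`, with N6-C9 and C9-C7 to be broken and N6-C1, C9-O4, C7-C2 and C2-C1 to change their order, how high is the barrier, and what does that say for a next step of the class?

As drawn, from left to right, this step is a loss of carbon monoxide from a pyrrole-2,3-dione to an imidoylketene.

The reactant is a five-membered ring of C1, C2, C7, C9 and N6, with a double bond between C1 and C2 and no hydrogen on any ring atom. C1 bears a methyl group. C2 bears a phenoxy group, attached through its oxygen. C7 bears a ketone oxygen. C9 bears O4 as a carbonyl oxygen and stands between C7 and N6, which gives an amide at N6. N6 bears a methyl group and closes the ring to C1.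

N6-C9 breaks and C9-C7 breaks, which takes C9 and O4 out of the ring. No pair of atoms that is unbonded in the reactant becomes bonded. The remaining four bonds change their order in the same step. C9-O4 rises to a triple bond. N6-C1 rises to a double bond. C7-C2 rises to a double bond. C2-C1 drops to a single bond.

The large product is an open chain with no ring left but the phenyl ring. It has a new carbon-nitrogen double bond at C1 and a new run of two adjacent double bonds from C2 through C7 to the ketone oxygen. The small product is carbon monoxide, drawn with a formal minus charge on C9 and a formal plus charge on O4.

On geometries from B3LYP-D3(BJ)/def2-SVP throughout: electronic energies in the gas phase, with barriers from the reactant at its lowest located minimum. Between B3LYP-D3(BJ)/def2-SVP and ωB97M-V/def2-TZVP this step's barrier moves by -3.0 kcal/mol: from 50.4 kcal/mol to 47.4 kcal/mol. For that change the class's median is -2.6 kcal/mol over 84 steps computed alike; eight of ten lie between -3.9 kcal/mol and -1.6 kcal/mol; this step lies inside that span. In eight of ten or more of these steps the class's median, added to the barrier at B3LYP-D3(BJ)/def2-SVP, gave the barrier at ωB97M-V/def2-TZVP to within 1.3 kcal/mol: on a next step of the class computed alike allow for that much. For this step the sum is 47.8 kcal/mol and the barrier at ωB97M-V/def2-TZVP 47.4 kcal/mol: 0.4 kcal/mol apart, within the allowance.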